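`C[N:5]([Cl:4])[B-:1]1([c:3]2ccc(F)cc2)OCCO1`

Three bonds are on the board: C3-N5 has to be made, C3-B1 and N5-Cl4 have to be broken, and the step that asks for all three is `C[N:5]([Cl:4])[B-:1]1([c:3]2ccc(F)cc2)OCCO1>>C[N:5]([B:1]1OCCO1)[c:3]1ccc(F)cc1.[Cl-:4]`. The step drawn here, read from left to right, is a shift of carbon from boron to nitrogen with loss of chloride.

Let us read the left side slowly. B1 carries the formal negative charge and has four neighbours: N5, C3 and the two oxygens of a five-membered ring, whose other two members are a pair of methylene carbons. C3 belongs to a benzene ring with a fluorine on the carbon opposite it. N5 has three neighbours: a methyl group, Cl4 and B1. On the right side, N5 still holds its methyl group and B1, and it holds C3 as well. B1 now has three neighbours and no formal charge, the five-membered ring stands as drawn, and Cl4 is alone as chloride. B1 and N5 are neighbours on both sides, so C3 moves between two atoms that stay joined.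

The drawing leaves open where the transition state lies, how high it stands and in what order the bonds move. We take these up along the path, and we need two conventions for that walk. Unless something else is named, an energy here is an electronic energy at B3LYP-D3(BJ)/ma-def2-SVP (with p functions on hydrogen) in a conductor-like polarizable continuum model of tetrahydrofuran and a barrier is counted from the minimum at the reactant end of the path; the geometries were optimised in that medium too. Charges are IAO charges and bond orders are Wiberg bond orders in the IAO basis.

We put our eye on C3, B1, N5 and Cl4. 2% of the way along the stretch of the path in which the bonds change, the electronic energy at B3LYP-D3(BJ)/ma-def2-SVP (with p functions on hydrogen) in a conductor-like polarizable continuum model of tetrahydrofuran lies 4.2 kcal/mol above the minimum at the reactant end of the path; C3-N5 measures 2.47 Å (bond order 0.05), C3-B1 measures 1.65 Å (0.82), N5-Cl4 measures 2.00 Å (0.81).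

Where does the transition state lie? 30% of the stretch of the path in which the bonds change lies before the transition state.

How high does the path go? The calculation gives an 11.2 kcal/mol barrier above the minimum at the reactant end of the path, in electronic energy at B3LYP-D3(BJ)/ma-def2-SVP (with p functions on hydrogen) in a conductor-like polarizable continuum model of tetrahydrofuran. Beside it stands a 21.1 kcal/mol barrier above the minimum at the reactant end of the path, in electronic energy at ωB97M-V/def2-TZVP//B3LYP-D3(BJ)/ma-def2-SVP (with p functions on hydrogen) in a conductor-like polarizable continuum model of tetrahydrofuran.

How far have the bond changes come at the transition state? Judged by how far the bond changes have come at the transition state, 36% on average (under 40% early, over 60% late), the transition state is early; the per cent of the stretch says where it lies on the way, which is another measure.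

And how does N5-Cl4 stand against the other two there? At the transition state, C3-N5 is less advanced than N5-Cl4, and N5-Cl4 is further along than C3-B1 at the transition state.

Do the bonds change together or one after the other? Along the path N5-Cl4 changes before C3-N5.

What of C3-B1 beside C3-N5? Along the path C3-B1 and C3-N5 change together.

Where along the stretch does each bond reach the midpoint of its change? N5-Cl4 reaches half of its change at 25% of the stretch of the path in which the bonds change, C3-B1 reaches half of its change at 45% of that stretch, and C3-N5 reaches half of its change at 47% of that stretch.

The path runs in one stage.

We look once more at C3, B1, N5 and Cl4. 100% of the way along the stretch of the path in which the bonds change, the electronic energy at B3LYP-D3(BJ)/ma-def2-SVP (with p functions on hydrogen) in a conductor-like polarizable continuum model of tetrahydrofuran lies 49.4 kcal/mol below the minimum at the reactant end of the path; C3-N5 measures 1.43 Å (bond order 1.00), C3-B1 measures 2.22 Å (0.06), N5-Cl4 measures 3.14 Å (0.01). The path goes on beyond the point at 100% of that stretch: the energy there is still 24.3 kcal/mol above the minimum at the product end of the path. The calculation arrives at a reaction energy that comes to -73.7 kcal/mol between the minima at the two ends of the path, in electronic energy at B3LYP-D3(BJ)/ma-def2-SVP (with p functions on hydrogen) in a conductor-like polarizable continuum model of tetrahydrofuran. This step's reaction energy is better taken from ωB97M-V/def2-TZVP, which on the same geometries gives -64.6 kcal/mol.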